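`C=C/[CH:8]=[N+:4](/C)[O-:2].N#CC[C:5]#[CH:7]>>C=C[C@H:8]1[N:4](C)[O:2][CH:7]=[C:5]1CC#N`

`C=C/[CH:8]=[N+:4](/C)[O-:2].FC(F)[C:5]#[CH:7]>>C=C[C@H:8]1[N:4](C)[O:2][CH:7]=[C:5]1C(F)F`

Read from left to right, both reactions drawn here are of one class: each is a 1,3-dipolar cycloaddition of a nitrone to an alkyne.

The single change between the two structures is the group on C5: the cyanomethyl member carries a methylene bearing a cyano group there, the difluoromethyl member a carbon bearing two fluorine atoms and one hydrogen. Both members share the nitrone. Its C8 carries one hydrogen and a vinyl group and is doubly bonded to N4, which has a formal positive charge and a methyl group; O2, bonded to N4, has the formal negative charge. The alkyne in each member is terminal: C7 bears hydrogen and C5 bears the varied group. In both reactions two bonds form, C8-C5 and O2-C7, and no bond breaks as drawn. C8-N4 drops to a single bond. C5-C7, a triple bond in the alkyne, is drawn as a double bond in the product. The varied group stands directly on a reacting atom, C5, which gains a bond to C8, and it stays there, attached to the ring. Each product is a five-membered ring of O2, N4, C8, C5 and C7, with the vinyl group on C8, the methyl group on N4 and the group of its member on C5.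

The two barriers have the same kind of zero: the separated molecules; no lower barrier is named where the two lie within 1.0 kcal/mol; each structure is the one optimised at B3LYP-D3(BJ)/def2-SVP, whatever the level of its energy; every barrier below is an electronic energy in the gas phase. At B3LYP-D3(BJ)/def2-SVP the calculation gives 7.7 kcal/mol for the cyanomethyl member and 5.7 kcal/mol for the difluoromethyl member, a gap of 2.0 kcal/mol with the difluoromethyl member as the lower. The cyanomethyl member comes to a barrier of 11.5 kcal/mol at ωB97M-V/def2-TZVP, the difluoromethyl member to one of 9.5 kcal/mol: the two lie 2.0 kcal/mol apart, and the difluoromethyl member has the lower barrier. Between B3LYP-D3(BJ)/def2-SVP and ωB97M-V/def2-TZVP the two barriers move by +3.8 kcal/mol (the cyanomethyl member) and +3.8 kcal/mol (the difluoromethyl member): taken as the difluoromethyl member's barrier less the cyanomethyl member's, the gap is -2.0 kcal/mol before the change and after, the same to the tenth. For the 326 pairs counted in this class, which 329 reactions make up, a single barrier moves by a median of 4.8 kcal/mol, the gap of a pair by a median of 0.5 kcal/mol, signs left aside; eight of ten gaps stay within 0.9 kcal/mol; among the 221 pairs with a called gap at B3LYP-D3(BJ)/def2-SVP the order is the same at ωB97M-V/def2-TZVP for 181, the other way round for 1 and too close to call for 39; this pair is among those counted. With a further pair of the class in view, the gap at B3LYP-D3(BJ)/def2-SVP carries over to ωB97M-V/def2-TZVP as it is, within 0.9 kcal/mol in eight cases of ten; the barriers themselves move at least twice as far: 4.8 kcal/mol in the median against 0.5 kcal/mol; what is counted is what the change of level does to a pair's gap, not the error of either level. Here the gap moves by 0.0 kcal/mol, which is within the allowance of 0.9 kcal/mol; the pair's order holds: the difluoromethyl member has the lower barrier at B3LYP-D3(BJ)/def2-SVP and at ωB97M-V/def2-TZVP.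

How often such an estimate holds was counted on some computed cases of the class; for further cases it may hold less often.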